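Take the structures as drawn: `[N:7](/c1ccc(F)cc1)=[CH:3]/c1ccsc1-c1ccccc1.C1CCC[C:10]([N:2]2CCC[C@H]2[C:9](=O)[OH:11])=[CH:1]1>>C1C/[C:10](=[N+:2]2\[C@H]([C:9](=O)[O-:11])CCC2)[C@@H:1](CC1)[C@@H:3]([NH:7]c1ccc(F)cc1)c1ccsc1-c1ccccc1`. C3 is the imine carbon, double-bonded to N7. It carries one hydrogen and a thiophene ring, and the neighbouring ring carbon of the thiophene bears a phenyl group. N7 carries a para-fluorophenyl ring. The enamine holds a six-membered ring of carbon atoms and a five-membered proline ring. C1 and C10 belong to the carbon ring, where they are double-bonded to each other, and N2 belongs to the proline ring and is bonded to C10. The acid group, with C9, O11 and H11, sits on the ring carbon next to N2. In the product, C3-C1 is a new bond, the N7-H11 bond forms and H11-O11 breaks. C10-C1 and N7-C3 each drop to a single bond, and N2-C10 turns into a double bond. N2 bears a positive formal charge there, O11 a negative one.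

What happens here is an addition of a proline enamine to an imine.

What has to be known now? How high is the saddle point, in which kind of energy, and counted from where? For all that comes, values are gas-phase electronic energy, measured from the separate molecules, if nothing else is said. Behind the structures and energies stands OrbMol v2 (a neural network potential).

The calculation assigns the saddle point a barrier of 3.9 kcal/mol above the separated molecules, in electronic energy. What becomes of that number in free energy? The treatment of low modes after Grimme places the entropy of each vibration between that of a harmonic oscillator and that of a free rotor, the softer vibrations closer to the rotor, and keeps zero-point energy and enthalpy harmonic. In free energy (298 K and 1 atm, low modes treated after Grimme), the barrier counted from the separate molecules stands 15.8 kcal/mol above its value in electronic energy. The step then carries a barrier of 19.7 kcal/mol above the separated molecules, in free energy. The path began from one initial conformer.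

From where is the barrier counted? The two partners offer a second zero beside the separate molecules. Counting from the two partners' complex instead of the separate molecules puts 12.5 kcal/mol on the electronic barrier. The saddle point then carries a barrier of 16.4 kcal/mol above the two partners' complex, in electronic energy. And in free energy, from that same zero? The answer is a barrier of 17.1 kcal/mol above the partners' complex, in free energy.

What remains is where the step leads. The step shows a reaction energy of -4.3 kcal/mol between the two end minima (from the complex, not from the isolated molecules), in electronic energy. The potential aims to copy ωB97M-V in def2-TZVPD. The energy of the saddle point was lowered by three tenths of a kcal/mol, to agree with DFT on similar steps. The electronic energies hold no zero-point energy, while a hydrogen moves in this step.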